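At the reactant end of the path, before any bond has started to change, there is one open-chain molecule, and the whole step is drawn as `CN(C)/[CH:5]=[CH:1]/[CH2:2][CH2:4]/[CH:3]=[CH:9]/C>>CN(C)[C@@H:5]([C@@H:9](C)[CH:3]=[CH2:4])[CH:1]=[CH2:2]`. As drawn, from left to right, this step is a Cope rearrangement. Read along its labels, the reactant runs C5, C1, C2, C4, C3, C9. A double bond joins C5 and C1, a second double bond joins C3 and C9, and the two methylene carbons C2 and C4 lie between these double bonds, joined to each other by a single bond. Both double bonds are drawn trans. C5 bears a dimethylamino group, attached through its nitrogen, and one hydrogen. C9 bears a methyl group and one hydrogen. These two substituted carbons are the ends of the six-carbon stretch. Next to them, C1 and C3 bear one hydrogen each and no other group, while C2 and C4 bear two hydrogens each. Neither the nitrogen nor the methyl carbon carries a changing bond. Now the changes can be read off the labels. C9-C5 forms and joins the two substituted ends. C4-C2 breaks and cuts the chain at its centre. C3-C4 rises to a double bond, and C2-C1 rises to a double bond. C9-C3 drops to a single bond, and C1-C5 drops to a single bond. One bond thus forms and one breaks, while four change their order. The product, `[CH2:2]=[CH:1][C@H:5]([C@@H:9](C)[CH:3]=[CH2:4])N(C)C`, is again an open chain. C5 now bears the dimethylamino group, one hydrogen, C9 and a vinyl group made of C1 and C2. C9 bears the methyl group, one hydrogen, C5 and a vinyl group made of C3 and C4. The methylene carbons C2 and C4, once bonded to each other, are now the terminal carbons of two separate vinyl groups. The dimethylamino group and the methyl group stand on adjacent carbons, and both of these carbons, C5 and C9, are stereocentres drawn with a defined configuration. At the saddle point the six reacting atoms form a ring of six atoms with the shape of a boat. At B3LYP-D3(BJ)/def2-SVP in the gas phase: electronic energies, counted from the minimum at the reactant end of the path; a bond's progress is the share made of its change in Wiberg bond order between the path's two ends. This step's barrier is 42.1 kcal/mol and its reaction energy +12.3 kcal/mol. The saddle point in numbers: C9-C5 2.33 Å (bond order 0.35) and C4-C2 2.54 Å (bond order 0.22). 57%: so far, on the mean, the two forming and breaking bonds have come at the saddle point; over 509 steps of the class, computed alike, the median is 49%, and the middle eight tenths run from 47% to 53%: this step lies over the upper end of that span. Halved at the median of their reaction energies, -2.0 kcal/mol, these steps show a median of 48% at the saddle points of the half with the lower reaction energies and of 50% in the other half: in this class the bonds have come less far at the saddle points of the steps with the lower reaction energies; this step is of the half with the higher reaction energies. Three classes, computed alike and ordered by their median reaction energies, each with that median and, behind it, the median of how far the bonds have come at its saddle points: 67 steps of the kind an allylboration of an aldehyde: -36.4 kcal/mol, 38%; 68 steps of the kind a [2+2] cycloaddition of two ketenes to a cyclobutane-1,3-dione: -27.8 kcal/mol, 39%; this step's own class, 509 steps: -2.0 kcal/mol, 49%. In this step's class the bonds have come within 4 points of the class's median in eight of ten or more of the steps: so much to allow for on a next step of the class; less far the lower that next step's reaction energy. On the same geometries the more reliable ωB97M-V/def2-TZVP gives this step a barrier of 50.7 kcal/mol.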